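`COC(=O)[C:6]1=[C:7](OC(C)=O)[CH2:9][N:8]=[N:3][CH2:4]1`

A: Start with the ring as drawn. It has six members: C6, C7, C9, N8, N3 and C4. A methyl ester group sits on C6 and an acetoxy group on C7, and those two carbons share the ring double bond. C9 stands next to C7 and C4 next to C6; both are methylene carbons, and each is bonded to one nitrogen. N8 and N3 carry no substituents and are joined by a double bond.

B: The two methylene carbons have different neighbours, then. C9 has the acetoxy-bearing carbon beside it, C4 the ester-bearing one. What is the step?

A: Here it is as drawn: `COC(=O)[C:6]1=[C:7](OC(C)=O)[CH2:9][N:8]=[N:3][CH2:4]1>>COC(=O)[C:6]([C:7](OC(C)=O)=[CH2:9])=[CH2:4].[N:8]#[N:3]`. As drawn, from left to right, this step is a retro-Diels-Alder loss of dinitrogen from a 3,6-dihydropyridazine to a diene.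

B: Which bonds change when you read the two sides?

A: C9-N8 and C4-N3 break. N3-N8 rises to a triple bond. C9-C7 and C6-C4 each rise to a double bond, and C7-C6 drops to a single bond. The ester group stays on C6 and the acetoxy group on C7, now in the diene `C=C(OC(C)=O)C(=C)C(=O)OC`, next to `N#N`.

B: Leaving numbers aside, what would one expect from the structures alone?

A: The forecaster pictured one cyclic transition state, with the two carbon-nitrogen bonds stretching as the ring double bond shifted outward. The forecaster expected a very large driving force, with a triple bond forming and a conjugated diene released from a ring. It reasoned that this force would place the transition state early. The forecaster guessed a figure for the barrier, and it reasoned that the stabilizing triple bond would hold that barrier down.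

B: The substituents differ, though. What would they do to the two breaking bonds?

A: The forecaster expected the ester group on C6 to conjugate with the forming C4-C6 double bond. It reasoned that C4-N3 would run ahead for that reason. The acetoxy group on C7 should stabilize the forming C7-C9 double bond only weakly, and C9-N8 should lag slightly.

B: Would that split the path?

A: The forecaster judged that the difference would be mild. It concluded that the path would run in a single stage, with no separate intermediate.

B: Then to the calculation. What do we need to fix in advance?

A: Two conventions. The level is B3LYP-D3(BJ)/def2-SVP in the gas phase and the energies are given in electronic energy, unless something else is named; a barrier is counted from the minimum at the reactant end of the path. By bond order is meant the Wiberg bond order in the IAO basis, by charge the IAO charge.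

B: Good. What is there to look at on the climb?

A: The lengths and bond orders of the two breaking bonds, along with the energy. 26% into the stretch of the path in which the bonds change, the electronic energy at B3LYP-D3(BJ)/def2-SVP in the gas phase stands at 9.4 kcal/mol above the minimum at the reactant end of the path; C9-N8 is 1.91 Å long (bond order 0.57), C4-N3 is 1.67 Å long (0.72).

B: Where on that stretch is the transition state, and how high does it stand?

A: The transition state lies at 30% of the stretch of the path in which the bonds change. The calculation gives a barrier of 9.6 kcal/mol in electronic energy above the minimum at the reactant end of the path at B3LYP-D3(BJ)/def2-SVP in the gas phase. Beside it stands a barrier of 12.5 kcal/mol in electronic energy above the minimum at the reactant end of the path at ωB97M-V/def2-TZVP//B3LYP-D3(BJ)/def2-SVP in the gas phase. As for the height, the blind forecast of 28.0 kcal/mol for the barrier in electronic energy above the minimum at the reactant end of the path at B3LYP-D3(BJ)/def2-SVP in the gas phase lies 18.4 kcal/mol over the calculated value.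

B: What about its position on the path?

A: The blind forecast that the transition state would be early holds: judged by how far the bond changes have come, the transition state is early.

B: What is there to see beyond the transition state?

A: The same two bonds again, at a second point. 73% into the stretch of the path in which the bonds change, the electronic energy at B3LYP-D3(BJ)/def2-SVP in the gas phase stands at 8.7 kcal/mol below the minimum at the reactant end of the path; C9-N8 is 2.34 Å long (bond order 0.11), C4-N3 is 2.20 Å long (0.14). At 73% of that stretch the path is not yet at its end: the energy there lies 22.1 kcal/mol above the minimum at the product end of the path. The step as a whole has a -30.8 kcal/mol reaction energy in electronic energy between the minima at the two ends of the path at B3LYP-D3(BJ)/def2-SVP in the gas phase.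

B: How do the two carbon-nitrogen bonds compare in timing?

A: C9-N8 is half changed at 33% of the stretch of the path in which the bonds change, and C4-N3 is half changed at 42% of that stretch. The blind forecast that C4-N3 would change before C9-N8 along the path has the numbers leaning against it: they put C9-N8 ahead, though not by enough on every measure for a firm call.

B: One more matter: the number of stages.

A: On that count, the forecast that the path would run in one stage holds: along the path the bonds change in one stage. For steps of this kind the more reliable ωB97M-V/def2-TZVP puts the reaction energy about 5 kcal/mol lower than B3LYP-D3(BJ)/def2-SVP does, which would make it about -36 kcal/mol for this step.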